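`CC(=O)[CH:4]=[N+:2]=[N-:9].C/[CH:5]=[CH:3]/CO`

Note to self on the diazo ketone plus butenol addition. Bonds to make: C4-C3 forms and N9-C5 forms. No bond is broken outright in the drawing. C3-C5, drawn double in the alkene, drops to a single bond. C4-N2, drawn double in the diazo compound, drops to a single bond as well. The whole step with labels is `CC(=O)[CH:4]=[N+:2]=[N-:9].C/[CH:5]=[CH:3]/CO>>CC(=O)[C@H:4]1[N:2]=[N:9][C@H:5](C)[C@H:3]1CO`.

Reading the partners: `CC(=O)[CH:4]=[N+:2]=[N-:9]` carries an acetyl group on C4, then N2 with the formal positive charge and the terminal N9 with the formal negative charge. `C/[CH:5]=[CH:3]/CO` has a methyl group on C5 and a hydroxymethyl group on C3. C4 and N9 are the two ends of the three-atom unit, and each end is joined to one alkene carbon, so a ring closes. The product `CC(=O)[C@H:4]1[N:2]=[N:9][C@H:5](C)[C@H:3]1CO` is a five-membered ring as drawn, with the two nitrogens side by side and three stereocentres at C4, C3 and C5.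

At the saddle point the reacting atoms C4, N2, N9, C5 and C3 form a ring of five atoms, and the acetyl carbonyl group is turned s-trans to the reacting C4-N2 bond. The saddle point and the minima on both sides were optimised at B3LYP-D3(BJ)/def2-SVP in the gas phase. Every other level below is a single point on those geometries.

Questions I want settled for later. How high is the barrier for closing this ring? How does the number differ when the level is swapped while the geometries stay put? What does each level give for the reaction energy?

Convention for everything that comes next: energies are given in electronic energy at B3LYP-D3(BJ)/def2-SVP in the gas phase, unless something else is named, and a barrier is counted from the separated molecules.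

Shifts before absolute values, starting with the same functional name in the other basis set. Set against B3LYP-D3(BJ)/def2-SVP, B3LYP-D3(BJ)/6-31G(d)//B3LYP-D3(BJ)/def2-SVP moves the barrier, counted from the separated molecules, by 0.9 kcal/mol, which counts as about the same, both in electronic energy in the gas phase. Next level, keeping that second basis set: set against B3LYP-D3(BJ)/def2-SVP, M06-2X/6-31G(d)//B3LYP-D3(BJ)/def2-SVP raises the barrier, counted from the separated molecules, by 2.4 kcal/mol, both in electronic energy in the gas phase. Then the remaining level: set against B3LYP-D3(BJ)/def2-SVP, PBE0-D3(BJ)/def2-TZVP//B3LYP-D3(BJ)/def2-SVP raises the barrier, counted from the separated molecules, by 3.2 kcal/mol, both in electronic energy in the gas phase.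

Now the barriers themselves, same order of levels. In the calculation, the barrier in electronic energy above the separated molecules in the gas phase, always with the saddle point and the minima on both sides as optimised at B3LYP-D3(BJ)/def2-SVP, comes to 14.8 kcal/mol at B3LYP-D3(BJ)/def2-SVP, 13.9 kcal/mol at B3LYP-D3(BJ)/6-31G(d), 17.2 kcal/mol at M06-2X/6-31G(d) and 18.0 kcal/mol at PBE0-D3(BJ)/def2-TZVP.

Reaction energies, same order again. At the geometry's own level the calculation finds a reaction energy in electronic energy between the separate, relaxed molecules of the two sides at B3LYP-D3(BJ)/def2-SVP in the gas phase that comes to -29.4 kcal/mol. The first single point has a reaction energy in electronic energy between the separate, relaxed molecules of the two sides at B3LYP-D3(BJ)/6-31G(d)//B3LYP-D3(BJ)/def2-SVP in the gas phase that comes to -32.0 kcal/mol. The next one comes with a reaction energy in electronic energy between the separate, relaxed molecules of the two sides at M06-2X/6-31G(d)//B3LYP-D3(BJ)/def2-SVP in the gas phase that comes to -37.8 kcal/mol. For the remaining level the computed result is a reaction energy in electronic energy between the separate, relaxed molecules of the two sides at PBE0-D3(BJ)/def2-TZVP//B3LYP-D3(BJ)/def2-SVP in the gas phase that comes to -32.6 kcal/mol.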